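What is the barrier of this step, and what does its transition state look like? The forecaster could see the structures, the bonds that change, the level, the medium and what was asked; it could see no number of the calculation. As drawn, from left to right, this step is a 1,3-dipolar cycloaddition of an azomethine ylide to an alkene. Partner A is `[CH2-:2]/[N+:1](C)=[CH:8]\[C:5](C)=O`, which bears N1, C2, C5 and C8, and partner B is `[CH2:9]=[CH:6]C(N)=O`, which bears C6 and C9.

The structures can be read directly. In partner A, N1 carries a methyl group and is bonded to C2 and C8, and C8 bears the acetyl group, whose carbonyl carbon is C5. In partner B, C6 bears the amide group and C9 is the terminal methylene carbon. The new bonds are C8-C6 and C2-C9. The product holds a five-membered ring of four carbon atoms and one nitrogen. The path in question is the exo one.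

The forecaster reasoned that C2 would be the most nucleophilic carbon of partner A because the acetyl group on C8 would pull negative charge away from that end. The forecaster reasoned that C9 would be the most electrophilic carbon of partner B. It expected the contact between C2 and C9 to lead the approach. C8-C6 was expected to lag, since C8 should be less nucleophilic and C6 should be less electrophilic. The forecaster reasoned that the acetyl group would raise the barrier somewhat and that the amide group would lower it. The forecaster argued that the strong exothermicity would place the transition state early, with both forming bonds still long.

The computed saddle point has a single imaginary frequency of 313i cm-1. Its geometry has a C2-C9 distance of 2.20 Å at the transition state. The forecast of 2.20 Å for C2-C9 came out exactly right, which counts as a hit. The other forming bond shows a C8-C6 distance of 2.68 Å. The forecast of 2.55 Å for C8-C6 came out 0.13 Å too short, which counts as a hit. The path ends with a C2-C9 distance of 1.56 Å at the product end of the path and a C8-C6 distance of 1.58 Å.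

How far have the bonds come at the saddle point? By bond order is meant the Wiberg bond order in the IAO basis, by charge the IAO charge, at B3LYP-D3(BJ)/def2-SVP. The two new bonds appear as C2-C9 with a bond order of 0.37 at the transition state and C8-C6 with a bond order of 0.17. The bonds of the old framework appear as C6-C9 with a bond order of 1.56, C8-C5 with a bond order of 1.18 and C2-N1 with a bond order of 1.34. C2-C9 stands at 36% of its change in bond order, and C8-C6 stands at 17% of its change in bond order. The two forming bonds have made 26% of their change in bond order on average, with a synchronicity of 0.65 at the transition state. On the position of the saddle point along the path, the blind forecast that the transition state would be early holds: the saddle point is early. Of the stretching of the two forming bonds in the imaginary mode, C2-C9 makes up 82%. C2-C9 is further along than C8-C6 at the transition state, and along the path C2-C9 changes before C8-C6. The path runs in one stage.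

Which orbitals of the separate partners face each other? Partner A has the HOMO of partner A at -5.2 eV at B3LYP-D3(BJ)/def2-SVP and the LUMO of partner A at -1.3 eV at B3LYP-D3(BJ)/def2-SVP. Partner B has the HOMO of partner B at -6.9 eV at B3LYP-D3(BJ)/def2-SVP and the LUMO of partner B at -1.2 eV at B3LYP-D3(BJ)/def2-SVP. The gap from the HOMO of partner B to the LUMO of partner A at B3LYP-D3(BJ)/def2-SVP, 5.7 eV, is larger than the gap from the HOMO of partner A to the LUMO of partner B at B3LYP-D3(BJ)/def2-SVP, 4.0 eV.

Now the energies. What follows is electronic energy at ωB97M-V/def2-TZVP on geometries from B3LYP-D3(BJ)/def2-SVP in the gas phase wherever nothing else is named, with each barrier counted from the separated molecules. The cost of reshaping the partners comes first: the electronic distortion energy of partner A at B3LYP-D3(BJ)/def2-SVP in the gas phase, 9.1 kcal/mol, is larger than that of partner B, 7.8 kcal/mol. Set against that cost stands an electronic interaction energy of -23.8 kcal/mol between the two distorted partners at the transition state at B3LYP-D3(BJ)/def2-SVP in the gas phase. The overall step has a reaction energy of -59.1 kcal/mol in electronic energy between the separate, relaxed molecules of the two sides at ωB97M-V/def2-TZVP//B3LYP-D3(BJ)/def2-SVP in the gas phase. The profile contains a barrier in electronic energy above the complex of the two partners at ωB97M-V/def2-TZVP//B3LYP-D3(BJ)/def2-SVP in the gas phase that comes to 7.9 kcal/mol. The answer to the opening question is a barrier in electronic energy above the separated molecules at ωB97M-V/def2-TZVP//B3LYP-D3(BJ)/def2-SVP in the gas phase that comes to -0.8 kcal/mol. The blind forecast of 9.0 kcal/mol for the barrier in electronic energy above the separated molecules at ωB97M-V/def2-TZVP//B3LYP-D3(BJ)/def2-SVP in the gas phase came out 9.8 kcal/mol too high.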